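In `C#[C:5][C:1](=O)[N:3]=[C:4]=N>>[H]/N=[C:4](\[C:5]#C)[N:3]=[C:1]=O` the bond to be made is C4-C5 and the bond to be broken is C1-C5. Steps of two public data sets, computed anew, with the same pattern of forming, breaking and order-changing bonds between the same elements make up its class. The reactant is an acyl carbodiimide, an open chain with no ring as drawn. Its carbonyl carbon, C1, carries the oxygen by a double bond and stands between two neighbours, C5 on one side and N3 on the other. C5 is the inner carbon of an ethynyl group, whose triple bond runs to a terminal carbon with one hydrogen. N3 has two neighbours, C1 by a single bond and C4 by a double bond. C4 is the central carbon of the carbodiimide unit: besides N3 it holds a terminal nitrogen by a double bond, and that nitrogen bears one hydrogen. C1 and C4 are thus both attached to N3, and of the two, C1 alone is attached to C5. The step carries the ethynyl group from C1 to C4 across N3, and the group keeps its triple bond. C1-C5 breaks, and C4-C5 forms as the new carbon-carbon bond. C1-N3 rises to a double bond, and N3-C4 drops to a single bond. The oxygen stays on C1, and each hydrogen stays on the atom that bears it in the reactant. At the saddle point the reacting atoms form a ring of four atoms: C1, N3, C4 and C5. What is new in the product is an isocyanate at C1 and an imine at C4, which bears the ethynyl group, N3 and the terminal nitrogen with its hydrogen. On geometries from B3LYP-D3(BJ)/def2-SVP throughout: electronic energies in the gas phase, with barriers from the minimum at the reactant end of the path. -0.4 kcal/mol: by so much this step's barrier moves from B3LYP/def2-SVP, 47.6 kcal/mol, to B3LYP-D3(BJ)/def2-SVP, 47.2 kcal/mol. Its class, 135 steps computed alike, has a median of -0.6 kcal/mol for that change, with eight of ten from -1.4 kcal/mol to +0.3 kcal/mol: this step lies inside that span. For a next step of this class computed alike: add the class's median to the barrier at B3LYP/def2-SVP and allow for 0.9 kcal/mol: in eight of ten or more of these steps the sum lay that near the barrier at B3LYP-D3(BJ)/def2-SVP. On this step itself 47.6 kcal/mol with the median added gives 47.0 kcal/mol, 0.2 kcal/mol from the 47.2 kcal/mol at B3LYP-D3(BJ)/def2-SVP: within that allowance; without the median added the miss is 0.4 kcal/mol; this step is itself among the 135 steps counted.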